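The trifluoromethyl member: `O=[c:7]1[o:1][n:9][c:8](-[c:5]2ccc(C(F)(F)F)o2)[o:2]1>>O=[C:7]=[O:1].FC(F)(F)c1cc[c:5]([N:9]=[C:8]=[O:2])o1`. The phenyl member: `O=[c:7]1[o:1][n:9][c:8](-[c:5]2ccc(-c3ccccc3)o2)[o:2]1>>O=[C:7]=[O:1].c1ccc(-c2cc[c:5]([N:9]=[C:8]=[O:2])o2)cc1`.

As drawn, from left to right, either reaction is a loss of carbon dioxide from a dioxazolone to an isocyanate (the Lossen type).

In both reactions the reactant contains the same core: a five-membered dioxazolone ring joined through one ring carbon to a furan ring, a second five-membered ring with one oxygen. In the dioxazolone ring, C7 carries an exocyclic carbonyl oxygen and is bonded to O1 and O2; O1 is bonded to N9, and N9 and O2 are both bonded to C8. C8 carries the furan carbon C5. The bond changes are alike in the trifluoromethyl member and the phenyl member. C5-N9 forms. C5-C8, N9-O1 and C7-O2 break. C8-O2 rises to a double bond, and O1-C7 rises to a double bond. The one group that differs stands on the furan ring: a trifluoromethyl group in the trifluoromethyl member, a phenyl group in the phenyl member. The furan carbon that bears it is bonded to the furan oxygen, and that oxygen is bonded to C5. The group stands on no atom that gains or loses a bond, and on no neighbour of such an atom. Each reaction gives two products: carbon dioxide, built from C7, O1 and the exocyclic oxygen, and an isocyanate in which C5 bears N9, with N9, C8 and O2 in a row and the differing group in its place on the furan ring.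

Either member's barrier starts from the reactant at its lowest located minimum; the barriers are given in electronic energy, all of them at B3LYP-D3(BJ)/def2-SVP; each structure is the one optimised in the gas phase, with the solvent model added by a single-point calculation; which barrier is the lower is said only for gaps over 1.0 kcal/mol.

The barriers in the gas phase are 40.8 kcal/mol for the trifluoromethyl member and 39.5 kcal/mol for the phenyl member; the phenyl member's is the lower by 1.3 kcal/mol.

In a conductor-like polarizable continuum model of toluene one finds a barrier of 41.1 kcal/mol for the trifluoromethyl member and of 38.9 kcal/mol for the phenyl member; between the two lies a gap of 2.2 kcal/mol, the phenyl member being the lower.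

The trifluoromethyl member's barrier moves by +0.3 kcal/mol from the gas phase to the conductor-like model of toluene, the phenyl member's by -0.6 kcal/mol; the phenyl member's barrier less the trifluoromethyl member's makes a gap of -1.3 kcal/mol before the change and of -2.2 kcal/mol after, a move of 0.9 kcal/mol.

Taking the counted pairs of the class together, 269 pairs of 190 reactions, a gap moves by 0.2 kcal/mol in the median where a barrier moves by 0.4 kcal/mol (sizes alone), and by 0.5 kcal/mol or less in eight pairs of ten; counted over the 63 pairs whose gap is called in the gas phase: the same order in the conductor-like model of toluene in 54, the other order in none, too close to call in 9; the count takes in this pair too.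

With a further pair of the class in view, what the gap is in the gas phase serves as the estimate in the conductor-like model of toluene, and eight of ten stay within 0.5 kcal/mol of that; a single barrier is another matter: its median move, 0.4 kcal/mol, is at least twice the gap's, 0.2 kcal/mol; how true the continuum model is lies outside these numbers.

Worked on this pair: a move of 0.9 kcal/mol, beyond the allowance of 0.5 kcal/mol; the phenyl member has the lower barrier in the gas phase and in the conductor-like model of toluene alike: the order holds.

How often such an estimate holds was counted on some computed cases of the class; for further cases it may hold less often.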